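A: Read the reactant as drawn, `C[C:8](=O)[CH:5]=[C:6]=[NH:3]`. C8 is a carbonyl carbon that bears a methyl group and an oxygen, and it is bonded to C5. C5 carries one hydrogen and is double-bonded to C6, which is double-bonded to N3, a nitrogen with one hydrogen.

B: And the product?

A: In `C[C:8](=O)[NH:3][C:6]#[CH:5]` the acetyl group sits on the nitrogen. N3-C8 forms and C8-C5 breaks. C6-C5 is drawn as a triple bond there, and N3-C6 drops to a single bond. At the saddle point the reacting atoms N3, C6, C5 and C8 make a ring of four atoms.

B: What would one say from the structures alone?

A: The forecaster reasoned that the lone pair on N3 would attack the carbonyl carbon C8. It thought that the carbonyl oxygen could absorb charge, so the new bond should be further along than the old one at the saddle point. The forecaster expected both partial bonds to be stretched, with the forming one the shorter. It judged a four-membered arrangement at a carbonyl carbon to be costly, and it expected the product to lie above the reactant.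

Bond orders (Wiberg, IAO basis) and IAO charges are ours, at B3LYP-D3(BJ)/def2-SVP on the geometries of the RGD1 data set. The saddle point and the energies are that set's own: electronic energies at B3LYP-D3/TZVP in the gas phase, each side as the set optimised it. The set assigned the saddle point to this reaction with a trained classifier, and it reports no path followed from it at a DFT level.

B: How long are the two bonds at the saddle point?

A: The optimised structure has lengths of 2.10 Å for N3-C8 and 2.24 Å for C8-C5 at the transition state.

B: Against the estimates?

A: For the forming bond, the forecast of 1.85 Å for N3-C8 was 0.25 Å too short. The forecast of 1.95 Å for C8-C5 was 0.29 Å too short.

B: How far has each come?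

A: Turning to the two changing bonds: the forecast that N3-C8 would be further along than C8-C5 at the transition state does not hold: C8-C5 is further along than N3-C8 at the transition state; by the shares of their change, 79% for C8-C5 and 24% for N3-C8. The analysis of the saddle point assigns a bond order of 0.30 for N3-C8 and a bond order of 0.26 for C8-C5.

B: Where does that place the saddle point between the two sides?

A: On average the two forming and breaking bonds stand at 52% of their change in bond order, and the saddle point is central.

B: What of the two bonds inside the chain?

A: The calculation finds a bond order of 2.24 for C6-C5 at the transition state and a bond order of 1.42 for N3-C6.

B: How high is the barrier?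

A: The climb comes out as a 71.6 kcal/mol barrier above the reactant. On that height, the blind forecast of 38.0 kcal/mol for the barrier was 33.6 kcal/mol too low.

B: And the two sides?

A: Comparing them yields a reaction energy that comes to 13.5 kcal/mol. The way back has a 58.1 kcal/mol reverse barrier above the product.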